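The reactant `N#Cc1ccc([C@H:1]([O:6][CH:2]=[CH2:8])[CH:5]=[CH2:3])cc1` is an allyl vinyl ether. C1 is the carbon that carries the ether oxygen O6, the vinyl group made of C5 and C3, and a benzene ring whose para position holds a cyano group. On the other side of O6 stands the vinyl unit made of C2 and C8. The product `N#Cc1ccc(/[CH:1]=[CH:5]/[CH2:3][CH2:8][CH:2]=[O:6])cc1` is an aldehyde in which C1 and C5 make an alkene attached directly to the ring.

Reading one structure against the other gives the bond changes. C8-C3 forms and O6-C1 breaks. C2-O6 rises to a double bond, and C1-C5 rises to a double bond. C8-C2 drops to a single bond, and C5-C3 drops to a single bond. At the transition state the reacting atoms form a ring of six atoms, and the shape treated in this case is the boat.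

A forecaster who saw only these structures reasoned as follows. The forecaster argued that positive charge would build on C1 as the ether bond lengthens and that the ring would spread it. It reasoned that the developing link between C1, C5 and the ring should further help the cleavage. The carbon-oxygen bond was therefore expected to stretch before the new carbon-carbon bond tightens. The forecaster judged the reaction strongly exothermic, so the transition state should come early. The forecaster assumed one transition state with no intermediate, so a single stage was expected. For the barrier, the forecaster reasoned that the boat shape should add a penalty to what a chair would cost.

Two conventions are needed for the path itself. For the energies, barriers are counted from the minimum at the reactant end of the path; unless something else is named they are given in electronic energy, in the gas phase, at B3LYP-D3(BJ)/def2-SVP. For the bonds, by bond order is meant the Wiberg bond order in the IAO basis.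

The place to look at the reactant end is the distance between the two terminal carbons and the state of the ether bond: at 2% of the stretch of the path in which the bonds change the electronic energy at B3LYP-D3(BJ)/def2-SVP in the gas phase is 15.7 kcal/mol above the minimum at the reactant end of the path, with C8-C3 at 2.93 Å (bond order 0.02), O6-C1 at 1.50 Å (0.85).

The next question is where the top of the profile lies. In the calculation, the transition state lies at 40% of the stretch of the path in which the bonds change. Regarding that location, the blind forecast that the transition state would be early does not hold: judged by how far the bond changes have come, the transition state is central.

The height at that point is a 26.8 kcal/mol barrier in electronic energy above the minimum at the reactant end of the path at B3LYP-D3(BJ)/def2-SVP in the gas phase. A single-point evaluation on the same geometry yields a 34.6 kcal/mol barrier in electronic energy above the minimum at the reactant end of the path at ωB97M-V/def2-TZVP//B3LYP-D3(BJ)/def2-SVP in the gas phase. As to the height, the blind forecast of 31.0 kcal/mol for the barrier in electronic energy above the minimum at the reactant end of the path at B3LYP-D3(BJ)/def2-SVP in the gas phase came out 4.2 kcal/mol too high.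

Which of the two sigma bonds has moved further at the saddle point? There, O6-C1 is further along than C8-C3 at the transition state. Along the path, O6-C1 reaches half of its change at 32% of the stretch of the path in which the bonds change, whereas C8-C3 reaches half of its change at 63% of that stretch. The blind forecast that O6-C1 would change before C8-C3 along the path holds: along the path C8-C3 lags behind O6-C1.

Whether these changes fall into separate episodes is a distinct matter: the forecast that the path would run in one stage holds: along the path the bonds change in one stage.

What remains is the product end, where the same two contacts are inspected again: at 98% of the stretch of the path in which the bonds change the electronic energy at B3LYP-D3(BJ)/def2-SVP in the gas phase is 3.7 kcal/mol below the minimum at the reactant end of the path, with C8-C3 at 1.70 Å (bond order 0.90), O6-C1 at 2.47 Å (0.02).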